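Start with the groups on and next to the reacting atoms, as you can read them off the drawing: `C=C[C:2]#[N+:1][O-:5].CO[C@H](C)[CH:6]=[O:9]>>C=C[C:2]1=[N:1][O:5][C@H:6]([C@@H](C)OC)[O:9]1`. The step drawn here, read from left to right, is a 1,3-dipolar cycloaddition of a nitrile oxide to a carbonyl group.

What sits at C2 on the left? A vinyl group, and C2 is joined to N1 by a triple bond; N1 carries the formal positive charge, and O5, bonded to N1, carries the formal negative one. And the partner? It is an aldehyde: C6 bears one hydrogen and a double bond to O9, and its other neighbour is a stereocentre with a methoxy group, a methyl group and a hydrogen. Which bonds are new on the product side? Two of them, C2-O9 and O5-C6. Which bonds are gone? None is lost outright: C2-N1 is drawn as a double bond on the right, and O9-C6 drops to a single bond. What is the product, then? It is one neutral molecule with a five-membered ring made of C2, N1, O5, C6 and O9. C6 is now a stereocentre, bonded to two oxygens, its hydrogen and the carbon that bears the methoxy group.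

The comparison is of electronic energies in the gas phase; a reaction energy is the difference between the separate, relaxed molecules of the two sides; one set of geometries, optimised at B3LYP-D3(BJ)/def2-SVP, serves both levels. This step's reaction energy is -36.0 kcal/mol at B3LYP-D3(BJ)/def2-SVP and -43.0 kcal/mol at ωB97M-V/def2-TZVP; the shift is -7.0 kcal/mol. Within the class, over 73 counted steps, the median shift is -7.9 kcal/mol, with eight of ten between -9.0 kcal/mol and -6.8 kcal/mol; this step, one of those counted, lies inside that span. For a further step in this class, take 7.9 kcal/mol off its reaction energy at B3LYP-D3(BJ)/def2-SVP to estimate the one at ωB97M-V/def2-TZVP, with a margin of 1.1 kcal/mol, that span's farthest reach from its median; the margin is on the shift between the two levels alone, not on how accurate either level is. On this step: -36.0 kcal/mol less 7.9 kcal/mol gives -43.9 kcal/mol, against -43.0 kcal/mol at ωB97M-V/def2-TZVP, 0.9 kcal/mol away, inside the margin.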